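Start at the board, and look at what sits on the reacting atoms. The first molecule is `Cl[C:8]#[N+:3][O-:2]`. A chlorine is attached to C8, C8 is joined to N3, and N3 carries O2, with a formal positive charge on N3 and a formal negative charge on O2. The second molecule is `COc1ccc(C[C:7]#[CH:6])cc1`. Its two reacting atoms are the ends of a triple bond. C6 bears a hydrogen, while C7 bears a methylene group, and that methylene group links it to a benzene ring with a methoxy group in the para position.

What can these two do? C8 and O2 are the ends of the first molecule, C6 and C7 are the ends of the second, and you can pair them in two ways. Which atoms meet on each path? On the substituted carbon at carbon path, drawn as `Cl[C:8]#[N+:3][O-:2].COc1ccc(C[C:7]#[CH:6])cc1>>COc1ccc(C[c:7]2[c:8](Cl)[n:3][o:2][cH:6]2)cc1`, C8-C7 forms and O2-C6 forms. You get `COc1ccc(Cc2conc2Cl)cc1`, where the carbon with the chlorine stands next to the carbon with the methylene group. On the substituted carbon at oxygen path, drawn as `Cl[C:8]#[N+:3][O-:2].COc1ccc(C[C:7]#[CH:6])cc1>>COc1ccc(C[c:7]2[o:2][n:3][c:8](Cl)[cH:6]2)cc1`, C8-C6 forms and O2-C7 forms. You get `COc1ccc(C[c:7]2[cH:6][c:8](Cl)[n:3][o:2]2)cc1`, where the carbon with the methylene group is bonded to O2, and C6, with its hydrogen, stands next to the carbon with the chlorine. On each path the reacting atoms form a ring of five atoms at the transition state.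

So which pairing would you bet on from the structures alone? The forecaster judged that the chlorine would make C8 the reactive end of its molecule. The forecaster thought that the benzyl group would act as an ordinary alkyl group. The terminal carbon C6 was expected to hold the larger share of the occupied orbital and to be the open end of the alkyne. The forecaster reasoned that C8 should bond to C6 and that O2 should bond to C7. The other pairing was expected to put the benzyl group beside the carbon with the chlorine, and the forecaster argued that this would raise its transition state. The forecaster expected that the substituted carbon at oxygen path would have the lower barrier.

Barriers are counted from the separated molecules; unless something else is named they are given in electronic energy, in the gas phase, at ωB97M-V/def2-TZVP//B3LYP-D3(BJ)/def2-SVP. On the two barriers, the blind forecast that the substituted carbon at oxygen path would have the lower barrier does not hold: the barrier in electronic energy above the separated molecules at ωB97M-V/def2-TZVP//B3LYP-D3(BJ)/def2-SVP in the gas phase on the substituted carbon at oxygen path, 9.8 kcal/mol, and that on the substituted carbon at carbon path, 10.1 kcal/mol, are about the same.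

How wide is that gap? The barrier in electronic energy above the separated molecules at ωB97M-V/def2-TZVP//B3LYP-D3(BJ)/def2-SVP in the gas phase of the substituted carbon at carbon path and that of the substituted carbon at oxygen path lie 0.3 kcal/mol apart, which counts as about the same. The substituted carbon at oxygen path and the substituted carbon at carbon path lie too close to name a winner.

Now walk each path up to its saddle point, and ask how far the new bonds have come. By bond order is meant the Wiberg bond order in the IAO basis, by charge the IAO charge, at B3LYP-D3(BJ)/def2-SVP. The transition state is early in both paths. What do the two new bonds of the pairing drawn at the start show? C8-C7 stands at 19% of its change in bond order at the transition state of the substituted carbon at carbon path, and O2-C6 stands at 16% of its change in bond order. C8-C7 and O2-C6 are about equally far along at the transition state of the substituted carbon at carbon path. Turn now to the other pairing. C8-C6 stands at 18% of its change in bond order at the transition state of the substituted carbon at oxygen path, and O2-C7 stands at 12% of its change in bond order.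

Where do the two saddle points differ in charge? Begin with the atoms of the chlorine-bearing molecule. The charge on C8 at the transition state of the substituted carbon at oxygen path, -0.06 e, and that at the transition state of the substituted carbon at carbon path, -0.07 e, are about the same. The charge on O2 at the transition state of the substituted carbon at oxygen path, -0.32 e, is more negative than that at the transition state of the substituted carbon at carbon path, -0.29 e. Then come the alkyne carbons. C6 and C7 carry a charge of -0.25 e on C6 at the transition state of the substituted carbon at oxygen path and a charge of 0.02 e on C7. On the other pairing the same two carbons, in the same order, carry a charge of -0.19 e on C6 at the transition state of the substituted carbon at carbon path and a charge of -0.05 e on C7.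

What of the two products? The reaction energy in electronic energy between the separate, relaxed molecules of the two sides at ωB97M-V/def2-TZVP//B3LYP-D3(BJ)/def2-SVP in the gas phase on the substituted carbon at oxygen path, -98.2 kcal/mol, is lower than that on the substituted carbon at carbon path, -94.9 kcal/mol.

And how far does the gap hang on the method? The barrier in electronic energy above the separated molecules at B3LYP-D3(BJ)/def2-SVP in the gas phase on the substituted carbon at oxygen path, 5.3 kcal/mol, and that on the substituted carbon at carbon path, 5.0 kcal/mol, are about the same.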